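Start with what the forecaster could see, and what it could not. The forecaster could see the two structures, the bonds that change, the level of theory and the medium. It could see no number from the calculation, so you should put yourself in the same place and read the structures before anything else.

Look at the step as drawn: `FC(F)[CH2:5][OH:4].c1ccc(/[CH:7]=[N:9]/c2ncco2)cc1>>FC(F)[CH:5]=[O:4].c1ccc([CH2:7][NH:9]c2ncco2)cc1`.

The step drawn here, read from left to right, is an uncatalysed transfer of two hydrogens from an alcohol to an imine.

Partner A is `[OH:4][CH2:5]C(F)F`, which bears H4, O4, C5 and H5, and partner B is `[CH:7](=[N:9]\c1ncco1)/c1ccccc1`, which bears C7 and N9.

What can you read off the drawing? C5 carries H5 and the hydroxyl group made of O4 and H4, and next to C5 stands a carbon with two fluorines. C7 is the imine carbon and carries a phenyl ring, while N9 carries an oxazole ring. Which bonds must change? H5-C5 and O4-H4 break, and H5-C7 and H4-N9 form. C5-O4 rises to a double bond, and C7-N9 drops to a single bond.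

Now follow the forecaster's thinking. The forecaster pictured H5 moving to C7 as a hydride and H4 moving to N9 as a proton in one event. It reasoned that the difluoromethyl group would make the hydride harder to release. It argued that two bonds breaking with no catalyst should be costly, and that the harder hydride release should push the barrier up further. From there it guessed a figure for the barrier. What about the geometry? The forecaster reasoned that N9 would be a weak base and that the proton transfer would therefore trail the hydride transfer a little. So it expected only a moderate stretch in O4-H4 and a still open distance for H4-N9. The forecaster concluded that the transition state would be central.

Now leave the forecast and turn to the calculation. Energies come next. Unless something else is named, an energy here is an electronic energy at ωB97M-V/def2-TZVP on geometries from B3LYP-D3(BJ)/def2-SVP in the gas phase and a barrier is counted from the separated molecules.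

Compare the two sides of the reaction to begin with: the calculation gives a reaction energy of 2.0 kcal/mol in electronic energy between the separate, relaxed molecules of the two sides at ωB97M-V/def2-TZVP//B3LYP-D3(BJ)/def2-SVP in the gas phase.

What does each partner pay to reach the shape it has at the saddle point? The electronic distortion energy of partner B at B3LYP-D3(BJ)/def2-SVP in the gas phase, 9.6 kcal/mol, is smaller than that of partner A, 71.6 kcal/mol. The two partners then meet with an electronic interaction energy of -58.8 kcal/mol between the two distorted partners at the transition state at B3LYP-D3(BJ)/def2-SVP in the gas phase. The 71.6 kcal/mol of electronic energy to distort partner A, the 9.6 kcal/mol of electronic energy to distort partner B and the electronic interaction energy of -58.8 kcal/mol between them add up to the barrier of 22.4 kcal/mol in electronic energy above the separated molecules at B3LYP-D3(BJ)/def2-SVP in the gas phase.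

So how high is the climb you have been reasoning toward? The calculation arrives at a 31.2 kcal/mol barrier in electronic energy above the separated molecules at ωB97M-V/def2-TZVP//B3LYP-D3(BJ)/def2-SVP in the gas phase. The blind forecast of 36.0 kcal/mol for the barrier in electronic energy above the separated molecules at ωB97M-V/def2-TZVP//B3LYP-D3(BJ)/def2-SVP in the gas phase came out 4.8 kcal/mol too high.

Now walk the two hydrogens across, beginning with H5. On the C5 side you start with an H5-C5 distance of 1.11 Å at the reactant end of the path and reach an H5-C5 distance of 1.29 Å at the transition state. On the C7 side you end with an H5-C7 distance of 1.11 Å at the product end of the path, and you pass through an H5-C7 distance of 1.47 Å at the transition state.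

Where does H4 stand? On the oxygen side you start with an O4-H4 distance of 0.98 Å at the reactant end of the path and reach an O4-H4 distance of 1.40 Å at the transition state. The forecast of 1.10 Å for O4-H4 came out 0.30 Å too short.

Toward N9 you end with an H4-N9 distance of 1.02 Å at the product end of the path, and you pass through an H4-N9 distance of 1.13 Å at the transition state. The forecast of 1.35 Å for H4-N9 came out 0.22 Å too long.

Lengths are one measure, and bond orders are another. You need one convention for reading them: the charges are IAO charges and the bond orders are of Wiberg's kind, in the IAO basis, at B3LYP-D3(BJ)/def2-SVP. Among the breaking bonds, the bond order of O4-H4 at the transition state, 0.27, is smaller than that of H5-C5, 0.54. Among the forming bonds, the bond order of H4-N9 at the transition state, 0.62, is larger than that of H5-C7, 0.37. The heavy-atom frame carries C5-O4 with a bond order of 1.34 at the transition state and C7-N9 with a bond order of 1.26.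

How far has each bond come? For the hydrogen on oxygen, O4-H4 has made 69% of its change in bond order, and H4-N9 has made 68% of its change in bond order. For the hydrogen on carbon, H5-C5 has made 42% of its change in bond order, and H5-C7 has made 39% of its change in bond order. The forecast that the proton transfer would trail the hydride transfer does not hold: the proton is ahead. On average the four forming and breaking bonds stand at 55% of their change in bond order.

What shape does the whole event have? Along the path the bonds change in one stage, with a synchronicity of 0.83 at the transition state.

The final question is the overall look of the saddle point. The blind forecast that the transition state would be central holds: this is a central transition state.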